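`C[C@@H:5]1[N:7]=[N:4][CH2:2][CH:1]=[C:8]1Cl`

How much does the barrier for losing dinitrogen from this ring change when the chloro group on C8 is replaced by a 3-furyl group?

Let us read the drawn structures before we look at any number. The two reactants are `C[C@@H:5]1[N:7]=[N:4][CH2:2][CH:1]=[C:8]1Cl` and `C[C@@H:5]1[N:7]=[N:4][CH2:2][CH:1]=[C:8]1c1ccoc1`. Each is a six-membered ring with a nitrogen-nitrogen double bond between N4 and N7. C5 carries the methyl group and is bonded to N7, while C2 is a ring methylene bonded to N4. C1 and C8 share the ring's carbon-carbon double bond, and C8 bears the group that changes. The reaction breaks C5-N7 and C2-N4, and dinitrogen leaves. C5-C8 and C1-C2 each rise to a double bond and C8-C1 drops to a single bond, giving a diene, while N4-N7 rises to a triple bond. So the group stands on neither carbon that loses its nitrogen; it stands on C8, next to C5.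

From these structures alone, the forecaster expected the 3-furyl member to have the lower barrier. It reasoned that C8 would be the hinge of the new diene. The forecaster thought that the furan ring would conjugate with that diene and spread the electron density appearing as C5-N7 stretches. The forecaster argued that the chloro group would offer no extended conjugation, and that its inductive pull would slightly destabilize the same region. The forecaster reasoned that the group stands one atom removed from the breaking bonds, and it concluded that this would limit the gap.

Energies are given in electronic energy at ωB97M-V/def2-TZVP//B3LYP-D3(BJ)/def2-SVP in the gas phase, unless something else is named, and a barrier is counted from the reactant at its lowest located minimum. The blind forecast that the 3-furyl member would have the lower barrier does not hold: the barrier in electronic energy above the reactant at its lowest located minimum at ωB97M-V/def2-TZVP//B3LYP-D3(BJ)/def2-SVP in the gas phase for the chloro member, 11.1 kcal/mol, is lower than that for the 3-furyl member, 12.6 kcal/mol. As for the size of the difference, the blind forecast of 2.0 kcal/mol for the gap by which the 3-furyl member would lie below the other, both barriers taken in electronic energy above the reactant at its lowest located minimum at ωB97M-V/def2-TZVP//B3LYP-D3(BJ)/def2-SVP in the gas phase, came out 3.5 kcal/mol too large. The barrier in electronic energy above the reactant at its lowest located minimum at ωB97M-V/def2-TZVP//B3LYP-D3(BJ)/def2-SVP in the gas phase of the 3-furyl member lies 1.5 kcal/mol above that of the chloro member.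

Now we can look at the two transition states. Start with C5-N7, the breaking bond at the carbon beside the group, and set C2-N4 next to it. C5-N7 at the transition state of the chloro member, 1.86 Å, is longer than C2-N4, 1.79 Å. C5-N7 at the transition state of the 3-furyl member, 1.86 Å, is longer than C2-N4, 1.80 Å.

Lengths are one measure, and progress along each bond is another. For what comes next, bond orders are Wiberg bond orders in the IAO basis, at B3LYP-D3(BJ)/def2-SVP. C5-N7 and C2-N4 are about equally far along at the transition state of the chloro member, and at the transition state of the 3-furyl member, C5-N7 and C2-N4 are about equally far along. Setting the members side by side, the two members are about the same in the C5-N7 distance, the C2-N4 distance, the mean share of their change in bond order that the two breaking bonds have made and the synchronicity, all at the transition state. On the position of the saddle point along the path, the transition state is early in both members.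

Next, look at where the step ends: the reaction energy in electronic energy between the separate, relaxed molecules of the two sides at ωB97M-V/def2-TZVP//B3LYP-D3(BJ)/def2-SVP in the gas phase for the 3-furyl member, -34.9 kcal/mol, is higher than that for the chloro member, -38.3 kcal/mol.

One final comparison comes from the level used for the geometries: the barrier in electronic energy above the reactant at its lowest located minimum at B3LYP-D3(BJ)/def2-SVP in the gas phase for the 3-furyl member, 10.6 kcal/mol, is higher than that for the chloro member, 8.3 kcal/mol.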